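Look at the two molecules before you think about any energy. The diene is `F/[CH:9]=[CH:2]/[CH:8]=[CH2:7]`: a chain of four carbons, C9, C2, C8 and C7, with a fluorine on the end C9 and two hydrogens on the other end C7. Its partner is `N#C/[CH:6]=[CH:3]/Cl`: one double bond, C6-C3, with the cyano group on C6 and the chlorine on C3, the two drawn trans across it.

What has to happen for a ring to close? Each end of the diene bonds to one carbon of the partner, and the product is a cyclohexene. There are two ways of pairing the ends. In the meta pairing C7-C6 forms and C9-C3 forms, as in `F/[CH:9]=[CH:2]/[CH:8]=[CH2:7].N#C/[CH:6]=[CH:3]/Cl>>N#C[C@@H:6]1[CH2:7][CH:8]=[CH:2][C@H:9](F)[C@H:3]1Cl`. In the ortho pairing C7-C3 forms and C9-C6 forms, which puts the fluorine-bearing carbon next to the cyano-bearing carbon in the ring. In either pairing C8-C2 rises to a double bond, while C7-C8 and C2-C9 each drop to a single bond, and the partner's own double bond drops to a single bond too. Each pairing comes in an endo and an exo form, and the products differ in the configuration of the ring carbons. That makes four paths: endo meta, endo ortho, exo meta and exo ortho.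

What would you guess from the drawings alone? The forecaster reasoned that fluorine on C9 pushes electron density to the far end C7. It reasoned that the cyano group makes C3 the carbon most ready to accept that density. The ortho pairing should therefore be the matched one, and the meta pairing was expected to carry a noticeably greater barrier. The forecaster argued that the endo form would have the smaller barrier within each pairing, and it thought this second gap would be the smaller of the two.

Before any number, the convention: energies are given in electronic energy at ωB97M-V/def2-TZVP//B3LYP-D3(BJ)/def2-SVP in the gas phase, unless something else is named, and a barrier is counted from the separated molecules. On the order of the four barriers, the blind forecast that the barriers would rise in the order the endo ortho path, the exo ortho path, the endo meta path and the exo meta path stays open: the calculation does not settle it: in rising order of the barrier in electronic energy above the separated molecules at ωB97M-V/def2-TZVP//B3LYP-D3(BJ)/def2-SVP in the gas phase: the exo ortho path, 19.8 kcal/mol, and the exo meta path, 20.1 kcal/mol, and the endo ortho path, 20.2 kcal/mol, and the endo meta path, 20.3 kcal/mol, about the same.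

Now follow each path to its saddle point, where the reacting atoms form a ring of six. One more convention is needed here: bond orders are Wiberg bond orders in the IAO basis, at B3LYP-D3(BJ)/def2-SVP. Start with endo meta. In its optimised structure, C9-C3 at the transition state of the endo meta path, 2.22 Å, is shorter than C7-C6, 2.26 Å. How far have these two bonds come? C7-C6 has covered 34% of the way to its product bond order at the transition state of the endo meta path, and C9-C3 has covered 36% of the way to its product bond order. The calculation's own reading is that C9-C3 and C7-C6 are about equally far along at the transition state of the endo meta path.

Turn to endo ortho. There C9-C6 at the transition state of the endo ortho path, 2.32 Å, is longer than C7-C3, 2.18 Å. By bond order, C7-C3 has covered 39% of the way to its product bond order at the transition state of the endo ortho path, and C9-C6 has covered 30% of the way to its product bond order.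

Next is exo meta, with the same two new bonds as endo meta. Here C9-C3 at the transition state of the exo meta path, 2.15 Å, is shorter than C7-C6, 2.35 Å. In terms of progress, C7-C6 has covered 32% of the way to its product bond order at the transition state of the exo meta path, and C9-C3 has covered 39% of the way to its product bond order.

That leaves exo ortho. At its saddle point C7-C3 at the transition state of the exo ortho path, 2.11 Å, is shorter than C9-C6, 2.42 Å. As for the bond orders, C7-C3 has covered 42% of the way to its product bond order at the transition state of the exo ortho path, and C9-C6 has covered 27% of the way to its product bond order.

Where along the way do these four saddle points lie? Computed progress says that the transition state is early in all four paths.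

And what do the products tell you? For the four cyclohexenes the calculation finds, in rising order of the reaction energy in electronic energy between the separate, relaxed molecules of the two sides at ωB97M-V/def2-TZVP//B3LYP-D3(BJ)/def2-SVP in the gas phase: the endo ortho path, -47.9 kcal/mol, and the exo ortho path, -47.5 kcal/mol, and the exo meta path, -47.3 kcal/mol, and the endo meta path, -47.2 kcal/mol, about the same.

Back to the barriers, then. Across the four paths you have a range of 0.5 kcal/mol between the lowest and the highest value of the barrier in electronic energy above the separated molecules at ωB97M-V/def2-TZVP//B3LYP-D3(BJ)/def2-SVP in the gas phase in the series. Take the two exo paths side by side: the barrier in electronic energy above the separated molecules at ωB97M-V/def2-TZVP//B3LYP-D3(BJ)/def2-SVP in the gas phase of the exo meta path and that of the exo ortho path lie 0.3 kcal/mol apart, which counts as about the same. Which path does the calculation single out? On that question, the exo ortho path and the exo meta path lie too close to name a winner.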